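The question is which bonds change in the reaction below, how far and which way its barrier is corrected, and what margin to keep on a further reaction of its class. Read from the structures, `O=[C:8]=[CH:1]/[CH:5]=[CH:6]\[CH:2]=[CH:3]\C(F)(F)F>>O=[C:8]1[CH:1]=[CH:5][CH:6]=[CH:2][C@@H:3]1C(F)(F)F` has a ketene group at one end of an open carbon chain and a trifluoromethyl group at the other. As drawn, from left to right, this step is a six-electron ring closure of a dienylketene to a cyclohexa-2,4-dienone.

The reactant `O=[C:8]=[CH:1]/[CH:5]=[CH:6]\[CH:2]=[CH:3]\C(F)(F)F` has its one oxygen on C8, and C8 is doubly bonded to that oxygen and to C1. From C1 the chain runs through C5, C6 and C2 to C3. The reactant holds three carbon-carbon double bonds, C8-C1, C5-C6 and C2-C3, alternating with the single bonds C1-C5 and C6-C2. C8 bears no hydrogen. C1, C5, C6, C2 and C3 each bear one hydrogen, and C3 also bears the trifluoromethyl group. The C5-C6 double bond is drawn with C1 and C2 cis, and the C2-C3 double bond is drawn with C6 and the trifluoromethyl group trans.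

The reacting chain ends are C8 and C3. C8-C3 forms as the one new bond, and no bond breaks. C8-C1 drops to a single bond. C1-C5 rises to a double bond. C5-C6 drops to a single bond. C6-C2 rises to a double bond. C2-C3 drops to a single bond. The carbon-oxygen double bond on C8 is drawn in reactant and product alike.

The product `O=[C:8]1[CH:1]=[CH:5][CH:6]=[CH:2][C@@H:3]1C(F)(F)F` has a new six-membered carbon ring. In it, C8 is a ring ketone carbon bonded to C1 and C3, and C3 is a saturated ring carbon bearing hydrogen and the trifluoromethyl group, a stereocentre as drawn.

In this class one molecule passes through the saddle point; level, geometries and harmonic frequencies: B3LYP-D3(BJ)/def2-SVP; an ideal gas, 298.15 K, 1 atm; barriers count from the minimum at the reactant end of the path. The Gibbs free energy of activation is the electronic barrier plus the changes in zero-point energy and thermal enthalpy, plus the entropy term, which is minus the temperature times the change in entropy. A correction of +0.8 kcal/mol leads from 8.0 kcal/mol in electronic energy to 8.8 kcal/mol in free energy. One molecule keeps its translation and nearly all its rotation: the entropy term alone comes to +1.8 kcal/mol. In the 53 reactions counted for this class the median correction is +1.0 kcal/mol, four in five from +0.6 kcal/mol to +1.2 kcal/mol; here it lies inside that range. What to try on a further reaction of the class: add 1.0 kcal/mol, allow a margin of 0.4 kcal/mol; at least four cases in five stayed inside that. Here: 9.0 kcal/mol by the sum, 8.8 kcal/mol by the calculation: 0.2 kcal/mol apart, inside the margin.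

How often such an estimate holds was counted on some computed cases of the class; for further cases it may hold less often.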